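Look at the step `c1ccc([N-:5][N+:2]#[CH:9])cc1.c1ccc([N:1]=[C:3]=[S:8])cc1>>c1ccc(-[n:5]2[n:2][cH:9][s:8]/[c:3]2=[N:1]\c2ccccc2)cc1`: two bonds have to be made, C9-S8 and N5-C3, and no bond in the drawing has to be broken outright. What else changes on paper? S8-C3 drops to a single bond, and C9-N2 goes from triple to double. Where do the new bonds come from? C9 and N5 are the two ends of the chain in `C#[N+][N-]c1ccccc1`, and S8 and C3 are neighbours in `[S:8]=[C:3]=[N:1]c1ccccc1`. The product `c1ccc(/[N:1]=[c:3]2\[s:8][cH:9][n:2][n:5]2-c2ccccc2)cc1` has a five-membered ring. N1 stands outside that ring, attached to C3.

The step drawn here, read from left to right, is a 1,3-dipolar cycloaddition of a nitrile imine to an isothiocyanate.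

How high is the barrier? Is there one number to give for it, or several? What do you count, and from where? Keep one thing fixed in your mind: the same transition state stands behind every number that comes now, and what changes is the kind of energy and the place you count from.

Start with the plain case. The setting, unless another is named: electronic energy, ωB97M-V/def2-TZVP//B3LYP-D3(BJ)/def2-SVP, the gas phase; a barrier is measured from the separated molecules. For the bare electronic energy, the calculation gives an 11.2 kcal/mol barrier at ωB97M-V/def2-TZVP//B3LYP-D3(BJ)/def2-SVP in the gas phase, in electronic energy, above the separated molecules.

Now go up the ladder one rung at a time. And the zero-point energy? The next rung carries an 11.6 kcal/mol barrier at ωB97M-V/def2-TZVP//B3LYP-D3(BJ)/def2-SVP in the gas phase, in electronic energy with zero-point energy, above the separated molecules. What about enthalpy? Next comes an 11.5 kcal/mol barrier at ωB97M-V/def2-TZVP//B3LYP-D3(BJ)/def2-SVP in the gas phase, in enthalpy, above the separated molecules.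

Then the rung everyone quotes. What is the free energy of activation? It is the difference between the transition state and the starting point of the count at a given temperature, the quantity that enters the rate constant of the step. The harmonic treatment stands at a 24.2 kcal/mol barrier at ωB97M-V/def2-TZVP//B3LYP-D3(BJ)/def2-SVP in the gas phase, in free energy (harmonic, 1 atm), above the separated molecules. For comparison, at B3LYP-D3(BJ)/def2-SVP in the gas phase, free energy (harmonic, 1 atm) in place of electronic energy raises the barrier, counted from the separated molecules, by 13.0 kcal/mol. Treat the low modes after Grimme, and you read a 25.5 kcal/mol barrier at ωB97M-V/def2-TZVP//B3LYP-D3(BJ)/def2-SVP in the gas phase, in free energy (low modes after Grimme, 1 atm), above the separated molecules. Does the standard state matter? Change it, and you have a 22.3 kcal/mol barrier at ωB97M-V/def2-TZVP//B3LYP-D3(BJ)/def2-SVP in the gas phase, in free energy (harmonic, 1 M), above the separated molecules, and with the Grimme treatment a 23.6 kcal/mol barrier at ωB97M-V/def2-TZVP//B3LYP-D3(BJ)/def2-SVP in the gas phase, in free energy (low modes after Grimme, 1 M), above the separated molecules.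

Up to here, every number has counted from the separated molecules. Where else can you start? The two partners also meet in a complex, a minimum of its own at the reactant end of the path. The complex faces a 17.3 kcal/mol barrier at ωB97M-V/def2-TZVP//B3LYP-D3(BJ)/def2-SVP in the gas phase, in electronic energy, above the complex of the two partners. Its free-energy counterpart is a 19.5 kcal/mol barrier at ωB97M-V/def2-TZVP//B3LYP-D3(BJ)/def2-SVP in the gas phase, in free energy (harmonic, 1 M), above the complex of the two partners.

Now put the two zeros side by side. How far apart do they lie? Counted from the complex of the two partners the barrier in electronic energy at B3LYP-D3(BJ)/def2-SVP in the gas phase is 7.9 kcal/mol higher than counted from the separated molecules. One caution: in a basis of this size each partner borrows the other's basis functions once the two are close, which lowers the complex and the transition state by a few kcal/mol against the separated molecules (basis-set superposition).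

Where does the step lead? The step has a reaction energy of -54.9 kcal/mol at ωB97M-V/def2-TZVP//B3LYP-D3(BJ)/def2-SVP in the gas phase, in electronic energy, between the minima at the two ends of the path. It also shows a reaction energy of -45.8 kcal/mol at B3LYP-D3(BJ)/def2-SVP in the gas phase, in electronic energy, between the minima at the two ends of the path.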